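`F[Si:5](F)(F)[CH2:6]/[CH:8]=[CH:4]/c1cccnc1>>F[Si:5](F)(F)[C@@H:4](c1cccnc1)[CH:8]=[CH2:6]`

`F/[CH:4]=[CH:8]/[CH2:6][Si:5](F)(F)F>>F[C@H:4]([CH:8]=[CH2:6])[Si:5](F)(F)F`

Read from left to right, both reactions drawn here are of one class: each is a 1,3-silyl shift of an allylsilane.

The single change between the two structures is the group on C4: a 3-pyridyl ring in the 3-pyridyl member, a fluorine atom in the fluoro member. Each reactant is a three-carbon chain carrying a trifluorosilyl group, through its silicon Si5, on the methylene carbon C6; C6 is joined to C8, and a double bond, drawn trans, links C8 to C4. The 3-pyridyl group is a six-membered ring with one nitrogen atom, attached through a ring carbon one atom removed from that nitrogen. In both members, Si5-C4 forms and Si5-C6 breaks. The silicon thereby passes from one end of the three-carbon chain to the other. C8-C4 drops to a single bond, and C6-C8 rises to a double bond. The changed group sits directly on a reacting atom, the carbon that gains the bond to silicon, and it stays there from reactant to product. Each product carries the trifluorosilyl group on C4, which now bears four different substituents: hydrogen, silicon, C8 and the changed group. C6 has become the methylene end of a terminal double bond to C8.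

Gaps of 1.0 kcal/mol or less are left uncalled; both members' barriers are counted from the reactant at its lowest located minimum; the level B3LYP-D3(BJ)/def2-SVP and the gas phase apply to every barrier here; the geometries come from B3LYP-D3(BJ)/def2-SVP for both kinds of energy, the harmonic frequencies from the same level; the free energies are for 298.15 K, each molecule taken as an ideal gas at 1 atm.

The barriers in electronic energy are 47.6 kcal/mol for the 3-pyridyl member and 53.6 kcal/mol for the fluoro member, a gap of 6.0 kcal/mol with the 3-pyridyl member as the lower.

For the 3-pyridyl member the barrier in free energy is 49.0 kcal/mol, for the fluoro member it is 54.2 kcal/mol; the gap is 5.2 kcal/mol, and the lower barrier is the 3-pyridyl member's.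

The 3-pyridyl member's barrier moves by +1.4 kcal/mol from electronic energy to free energy, the fluoro member's by +0.6 kcal/mol; the gap, the fluoro member's barrier less the 3-pyridyl member's, goes from +6.0 kcal/mol to +5.2 kcal/mol: a move of 0.8 kcal/mol.

Across 245 counted pairs of 186 reactions in this class, the median size of a barrier's move is 0.4 kcal/mol, that of a gap's move 0.3 kcal/mol; 0.6 kcal/mol or less is the move of eight gaps in ten; counted over the 158 pairs whose gap is called in electronic energy: the same order in free energy in 145, the other order in none, too close to call in 13; this pair is one of those counted.

Should a further pair of this class come up, the gap in electronic energy carries over to free energy as it is, within 0.6 kcal/mol in eight cases of ten; the barriers themselves move somewhat further: 0.4 kcal/mol in the median against 0.3 kcal/mol, less than twice as far; none of these numbers says how accurate the harmonic treatment is.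

Here the gap moves by 0.8 kcal/mol, which is beyond the allowance of 0.6 kcal/mol; the pair's order holds: the 3-pyridyl member has the lower barrier in electronic energy and in free energy.

How often such an estimate holds was counted on some computed cases of the class; for further cases it may hold less often.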